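The forecaster thought at once of an amide carbonyl folding back onto the alkene that hangs from its own nitrogen. The starting material is `C[C:3](N/[CH:6]=[CH:8]/N)=[O:5]`, an open chain, and the product is `C[C@:3]12N[C@H:6]1[C@H:8](N)[O:5]2`. Reading the two drawings side by side, two bonds are made: C3-C6 forms, and C8-O5 forms. C3 and C6 are already tied through one nitrogen, so the new carbon-carbon bond closes a three-membered ring. The new carbon-oxygen bond closes a four-membered ring that shares an edge with it. The four reacting atoms themselves make up a ring of four at the transition state.

The forecaster reasoned that two small rings made at once from a conjugated amide should cost a great deal of energy. It thought that the thermal union of two pi bonds in this way would be electronically unfavourable, and that the loss of amide conjugation would add to the price. The forecaster expected the rings to be partly felt already at the saddle point, so the barrier should be large.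

On the geometry, the forecaster argued that the amino group on C8 would push electron density toward C6. It reasoned that C6 should then attack the carbonyl carbon C3, while the bond from O5 to C8 would trail. The forecaster concluded that a reaction so costly in energy should have a transition state that looks like the product, so that both new bonds would already be fairly short there.

Now to what the calculation gives, starting with the geometry of the saddle point. The carbon-carbon contact comes first, and the calculation gives C3-C6 measuring 1.60 Å at the transition state; the forecast of 1.80 Å for C3-C6 was 0.20 Å too long. For the product, the calculation gives C3-C6 measuring 1.48 Å at the product end of the path. For the carbon-oxygen contact, the calculation gives C8-O5 measuring 2.17 Å at the transition state; the forecast of 2.05 Å for C8-O5 was 0.12 Å too short, which counts as a hit. In the finished four-membered ring the calculation has C8-O5 measuring 1.49 Å at the product end of the path.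

Distances tell only part of how far a bond has come, and bond orders are the other handle. A word on what these mean: bond orders are Wiberg bond orders in the IAO basis and charges are IAO charges, at B3LYP-D3(BJ)/def2-SVP. By that count, C3-C6 has made 74% of its change in bond order at the transition state, and C8-O5 has made 26% of its change in bond order. The two pi bonds that are being used up show a C6-C8 bond order of 1.09 and a C3-O5 bond order of 1.24. The charges on the two atoms of the carbon-oxygen contact can be followed as well. According to the calculation, C8 carries -0.05 e on C8 at the reactant end of the path and 0.17 e on C8 at the transition state. According to the calculation, O5 carries -0.50 e on O5 at the reactant end of the path and -0.65 e on O5 at the transition state. Averaged over both new bonds, the two forming bonds have made 50% of their change in bond order on average. On the position of the saddle point along the path: the blind forecast that the transition state would be late does not hold: the saddle point is central.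

What remains is the cost in energy. The convention is this: barriers are counted from the minimum at the reactant end of the path; unless something else is named they are given in electronic energy, in the gas phase, at ωB97M-V/def2-TZVP//B3LYP-D3(BJ)/def2-SVP. For the overall change from open chain to bicycle, the calculation gives a reaction energy in electronic energy between the minima at the two ends of the path at ωB97M-V/def2-TZVP//B3LYP-D3(BJ)/def2-SVP in the gas phase that comes to 43.3 kcal/mol. For the climb to the saddle point the calculation gives a barrier of 67.9 kcal/mol in electronic energy above the minimum at the reactant end of the path at ωB97M-V/def2-TZVP//B3LYP-D3(BJ)/def2-SVP in the gas phase; the blind forecast of 55.0 kcal/mol for the barrier in electronic energy above the minimum at the reactant end of the path at ωB97M-V/def2-TZVP//B3LYP-D3(BJ)/def2-SVP in the gas phase was 12.9 kcal/mol too low.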